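A migrating carbon is the first thought on seeing `C/N=[C:3](N)/[C:6](=[C:1](\C)N)[NH2:5]>>C/N=[C:3](\N)[C:1](C)(N)[C-:6]=[NH2+:5]`. The forecaster pictured the amidine carbon C3 passing across the double bond between C6 and C1. The drawing supports a plain reading of the change. On the left C3 sits on C6, C6 carries the amino nitrogen N5, and C1 carries a methyl group and an amino group. On the right C3 sits on C1, which is now a saturated carbon, while C6 carries a formal negative charge and N5 a formal positive charge. C3-C1 forms and C3-C6 breaks; C6-C1 drops to a single bond and C6-N5 rises to a double bond. No bond to hydrogen changes.

The forecaster reasoned that the transition state must be a bridged three-membered ring of C3, C6 and C1. The forecaster reasoned that the amino group on N5 would make the step possible, since C6 would end up electron rich and would pass that charge to N5, but mistook the direction of flow: N5 is the donor and gives its lone pair to C6. The forecaster judged that turning a conjugated diaminoalkene into a charge-separated species should be strongly uphill with no solvent to stabilize the charges. A carbon migration of this type, with no real driving force and a poorly stabilized migrating carbon, should have a barrier well above those of hydrogen shifts. The forecaster concluded that so uphill a step should have a late transition state, close to the charge-separated species. The forecaster pictured C3-C1 as already fairly short and C3-C6 as stretched but unbroken, with the breaking bond expected to be the shorter of the two.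

The calculation now takes over, and the opening question is the height of the climb. Energies are given in electronic energy at ωB97M-V/def2-TZVP//B3LYP-D3(BJ)/def2-SVP in the gas phase, unless something else is named, and a barrier is counted from the minimum at the reactant end of the path. In the calculation the climb passes through a structure with a single imaginary frequency of 473i cm-1, and the path runs in one stage. Keeping the structures of the saddle point and of the minima on both sides as B3LYP-D3(BJ)/def2-SVP gave them, the barrier in electronic energy above the minimum at the reactant end of the path in the gas phase is 61.0 kcal/mol at B3LYP-D3(BJ)/def2-SVP, 60.0 kcal/mol at M06-2X/def2-TZVP and 59.1 kcal/mol at ωB97M-V/def2-TZVP. The blind forecast of 52.0 kcal/mol for the barrier in electronic energy above the minimum at the reactant end of the path at ωB97M-V/def2-TZVP//B3LYP-D3(BJ)/def2-SVP in the gas phase lies 7.1 kcal/mol under the calculated value. The calculation adds a reaction energy in electronic energy between the minima at the two ends of the path at ωB97M-V/def2-TZVP//B3LYP-D3(BJ)/def2-SVP in the gas phase that comes to 26.5 kcal/mol.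

Geometry comes next, beginning with the new bond. The optimised structures have C3-C1 measuring 1.54 Å at the product end of the path and C3-C1 measuring 1.82 Å at the transition state. The forecast of 2.00 Å for C3-C1 is 0.18 Å longer than the calculated value. The optimised structures also have C3-C6 measuring 1.48 Å at the reactant end of the path and C3-C6 measuring 1.77 Å at the transition state. The forecast of 1.92 Å for C3-C6 is 0.15 Å longer than the calculated value and counts as a hit. Side by side, C3-C6 at the transition state, 1.77 Å, is shorter than C3-C1, 1.82 Å.

How far have the four bonds come on the way across? The bond orders are of Wiberg's kind, in the IAO basis and the charges are IAO charges, at B3LYP-D3(BJ)/def2-SVP. The calculation assigns a bond order of 0.50 for C3-C1 at the transition state and a bond order of 0.55 for C3-C6. The two remaining bonds of the set come with a bond order of 1.33 for C6-N5 and a bond order of 1.20 for C6-C1. Measured against the two ends of the path, C3-C1 stands at 53% of its change in bond order, and C3-C6 stands at 49% of its change in bond order. On average the two forming and breaking bonds stand at 51% of their change in bond order. Along the path C3-C1 and C3-C6 change together. The blind forecast that the transition state would be late does not hold: the transition state is central.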